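Of the chair and the boat transition state, which one gives the lower barrier for the rearrangement of `C=COC/C=C/COC`, and what goes with that barrier?

Both paths start from the same structure, `COC/[CH:7]=[CH:4]/[CH2:8][O:3][CH:5]=[CH2:1]`. In it, C1 and C5 share a double bond, O3 links C5 to C8, C8 is bonded to C4, and C4 shares the second double bond with C7, which carries the methoxymethyl group. Both paths change the same bonds. C1-C7 forms and O3-C8 breaks. C5-O3 rises to a double bond and C8-C4 rises to a double bond, while C1-C5 drops to a single bond and C4-C7 drops to a single bond. On both paths the reacting atoms C1, C5, O3, C8, C4 and C7 form a ring of six atoms at the transition state.

The shape of that ring is what separates the paths: a boat on one, a chair on the other. The boat path ends at `[CH2:8]=[CH:4][C@@H:7]([CH2:1][CH:5]=[O:3])COC` and the chair path at `[CH2:8]=[CH:4][C@H:7]([CH2:1][CH:5]=[O:3])COC`. These two products are mirror images, and each path gives both, so the configuration drawn at C7 is arbitrary.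

Three things are open. Which of the two bonds, C1-C7 or O3-C8, has come further at each transition state? How high does each barrier stand above the shared reactant? And what sets the two transition states apart?

One convention comes in here: by bond order is meant the Wiberg bond order in the IAO basis, by charge the IAO charge, at B3LYP-D3(BJ)/def2-SVP. Take the boat path. Its optimised saddle point shows 2.41 Å for C1-C7 and 1.99 Å for O3-C8 at the boat transition state. Of the two changes, O3-C8 is further along than C1-C7 at the boat transition state. Now the chair path, where the calculation finds 2.34 Å for C1-C7 and 1.93 Å for O3-C8 at the chair transition state. Here too the two changes can be put side by side: at the chair transition state, O3-C8 is further along than C1-C7. As for the position along the path, the transition state is central in both paths.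

Next come the energies, and for these the level is ωB97M-V/def2-TZVP//B3LYP-D3(BJ)/def2-SVP in the gas phase and the energies are given in electronic energy, unless something else is named; a barrier is counted from the reactant at its lowest located minimum. From the chair path to the boat path the barrier in electronic energy above the reactant at its lowest located minimum at ωB97M-V/def2-TZVP//B3LYP-D3(BJ)/def2-SVP in the gas phase goes up by 4.7 kcal/mol, from 33.6 kcal/mol to 38.3 kcal/mol. On this pair of barriers, the chair path is favoured over the boat path, of the paths computed. A second pair comes from the geometry calculation: the barrier in electronic energy above the reactant at its lowest located minimum at B3LYP-D3(BJ)/def2-SVP in the gas phase on the boat path, 32.2 kcal/mol, is higher than that on the chair path, 28.6 kcal/mol. How do the two ends of the paths compare? In the calculation, the reaction energy in electronic energy between the separate, relaxed molecules of the two sides at ωB97M-V/def2-TZVP//B3LYP-D3(BJ)/def2-SVP in the gas phase on the chair path, -17.3 kcal/mol, and that on the boat path, -17.3 kcal/mol, are about the same.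

That leaves the transition states themselves, one question at a time. What of the charges? Computed at both saddle points, the two paths are about the same in the charge on O3, the charge on C8 and the charge on C7, all at the transition state. The methylene end that takes the new bond has its own pair of values: the boat path shows C1 with a charge of -0.34 e at the boat transition state, and the chair path shows C1 with a charge of -0.32 e at the chair transition state. What of the forming bond? Set beside each other, C1-C7 at the chair transition state, 2.34 Å, is shorter than that bond at the boat transition state, 2.41 Å. And the breaking bond? The two optimised structures give this contrast: O3-C8 at the chair transition state, 1.93 Å, is shorter than that bond at the boat transition state, 1.99 Å.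

Does the O3-C8 distance at the transition state go along with the barrier here?

In this pair the lower barrier in electronic energy above the reactant at its lowest located minimum at ωB97M-V/def2-TZVP//B3LYP-D3(BJ)/def2-SVP in the gas phase goes with the shorter O3-C8 distance at the transition state.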